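`CS/[CH:3]=[CH:2]/[CH:7]=[CH2:8].CCOC(=O)C[CH:6]=[O:9]`

A methylthio group stands on C3 of `CS/[CH:3]=[CH:2]/[CH:7]=[CH2:8]`, and the other end of that chain, C8, is a methylene end. In `CCOC(=O)C[CH:6]=[O:9]` the aldehyde carbon C6 bears a methylene group, and that group carries the ethyl ester group. Drawn as one step, the reaction is `CS/[CH:3]=[CH:2]/[CH:7]=[CH2:8].CCOC(=O)C[CH:6]=[O:9]>>CCOC(=O)C[C@H:6]1[CH2:8][CH:7]=[CH:2][C@@H:3](SC)[O:9]1`.

As drawn, from left to right, this step is a hetero-Diels-Alder reaction of a diene with a heterodienophile.

Which bonds must change? C8-C6 forms and C3-O9 forms, so a ring of six atoms closes. C6-O9 drops to a single bond, C7-C2 rises to a double bond, and C8-C7 and C2-C3 each drop to a single bond.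

What might one expect of the energies? The forecaster reasoned that a strong carbon-oxygen pi bond and a poor orbital match would make the aldehyde a reluctant partner. It expected a barrier above that of an all-carbon cycloaddition of an activated alkene. It reasoned that the sulfur donor on the diene would bring the barrier down somewhat. The forecaster judged that the ester would activate the aldehyde only slightly. For the reaction energy, the forecaster reasoned that pi bonds would give way to sigma bonds and that a ring would form. It expected less energy released than from an all-carbon cycloaddition because of the strong carbonyl pi bond.

How high is the barrier? Unless something else is named, barriers are counted from the separated molecules and given in electronic energy, in the gas phase, at ωB97M-V/def2-TZVP//B3LYP-D3(BJ)/def2-SVP. The saddle point stands at a 17.6 kcal/mol barrier above the separated molecules, in electronic energy at ωB97M-V/def2-TZVP//B3LYP-D3(BJ)/def2-SVP in the gas phase. The blind forecast of 23.0 kcal/mol for the barrier in electronic energy above the separated molecules at ωB97M-V/def2-TZVP//B3LYP-D3(BJ)/def2-SVP in the gas phase was 5.4 kcal/mol too high.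

Does the kind of energy matter? The first correction gives a 20.2 kcal/mol barrier above the separated molecules, in electronic energy with zero-point energy at ωB97M-V/def2-TZVP//B3LYP-D3(BJ)/def2-SVP in the gas phase. Next comes a 19.0 kcal/mol barrier above the separated molecules, in enthalpy at ωB97M-V/def2-TZVP//B3LYP-D3(BJ)/def2-SVP in the gas phase. The step then carries a 35.1 kcal/mol barrier above the separated molecules, in free energy (harmonic, 1 atm) at ωB97M-V/def2-TZVP//B3LYP-D3(BJ)/def2-SVP in the gas phase.

The treatment of low modes after Grimme gives each vibration an entropy between that of a harmonic oscillator and that of a free rotor, closer to the rotor the softer the vibration, while zero-point energy and enthalpy stay harmonic. With this treatment the saddle point stands at a 35.4 kcal/mol barrier above the separated molecules, in free energy (low modes after Grimme, 1 atm) at ωB97M-V/def2-TZVP//B3LYP-D3(BJ)/def2-SVP in the gas phase.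

What does the standard state do? The harmonic treatment gives a 33.2 kcal/mol barrier above the separated molecules, in free energy (harmonic, 1 M) at ωB97M-V/def2-TZVP//B3LYP-D3(BJ)/def2-SVP in the gas phase. The treatment after Grimme gives a 33.5 kcal/mol barrier above the separated molecules, in free energy (low modes after Grimme, 1 M) at ωB97M-V/def2-TZVP//B3LYP-D3(BJ)/def2-SVP in the gas phase.

From where is the barrier counted? The minimum at the reactant end of the path is a starting point of its own, and from it the calculation has a 22.4 kcal/mol barrier above the complex of the two partners, in electronic energy at ωB97M-V/def2-TZVP//B3LYP-D3(BJ)/def2-SVP in the gas phase.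

Where does the step lead? The step shows a reaction energy of -20.1 kcal/mol between the minima at the two ends of the path, in electronic energy at B3LYP-D3(BJ)/def2-SVP in the gas phase. The path has a reaction energy of -23.3 kcal/mol between the minima at the two ends of the path, in electronic energy at ωB97M-V/def2-TZVP//B3LYP-D3(BJ)/def2-SVP in the gas phase. The two sides have a reaction energy of -29.0 kcal/mol between the separate, relaxed molecules of the two sides, in electronic energy at ωB97M-V/def2-TZVP//B3LYP-D3(BJ)/def2-SVP in the gas phase. The blind forecast of -19.0 kcal/mol for the reaction energy in electronic energy between the separate, relaxed molecules of the two sides at ωB97M-V/def2-TZVP//B3LYP-D3(BJ)/def2-SVP in the gas phase was 10.0 kcal/mol too high.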